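`Cl[C@@H:2]1[CH:3]=[CH:4][CH:6]=[CH:9]1`

Two bonds to hydrogen decide this step: H2-C2 breaks and H2-C9 forms. In the reactant `Cl[C@@H:2]1[CH:3]=[CH:4][CH:6]=[CH:9]1` the atom C2 carries both the chlorine and H2, and C9 is its neighbour in the five-membered ring. In the product `Cl[C:2]1=[CH:3][CH:4]=[CH:6][CH2:9]1` the former H2 stands on C9, and the chlorine is still on C2. The rest of the ring has to go along. C2-C3 rises to a double bond, and C3-C4 drops to a single bond. C4-C6 rises to a double bond, and C6-C9 drops to a single bond. So the hydrogen moves to the adjacent carbon while the two double bonds move one place round the ring.

What has to be known before anything is said about the height of this barrier? A convention comes in here: what follows is electronic energy at B3LYP-D3(BJ)/def2-SVP in the gas phase wherever nothing else is named, with each barrier counted from the reactant at its lowest located minimum. The saddle point and the minima on both sides were optimised at that level, and every other level named below is a single point on those same structures.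

How high is the climb at the level that found the geometries? The calculation gives a barrier of 27.0 kcal/mol in electronic energy above the reactant at its lowest located minimum at B3LYP-D3(BJ)/def2-SVP in the gas phase. And where does the step end in energy? For that the calculation gives a reaction energy of -4.7 kcal/mol in electronic energy between the separate, relaxed molecules of the two sides at B3LYP-D3(BJ)/def2-SVP in the gas phase.

A sceptic now asks how much of this number belongs to the molecule and how much to the method. What does a second functional with a triple-zeta basis set say? The calculation gives a barrier of 26.4 kcal/mol in electronic energy above the reactant at its lowest located minimum at M06-2X/def2-TZVP//B3LYP-D3(BJ)/def2-SVP in the gas phase. As for the shift, going from B3LYP-D3(BJ)/def2-SVP to M06-2X/def2-TZVP//B3LYP-D3(BJ)/def2-SVP, in electronic energy in the gas phase, moves the barrier, counted from the reactant at its lowest located minimum, by 0.6 kcal/mol, which counts as about the same. For the two ends of the step, the same functional gives a reaction energy of -4.1 kcal/mol in electronic energy between the separate, relaxed molecules of the two sides at M06-2X/def2-TZVP//B3LYP-D3(BJ)/def2-SVP in the gas phase.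

What does a third functional give with that basis set? Here the calculation gives a barrier of 27.5 kcal/mol in electronic energy above the reactant at its lowest located minimum at ωB97X-D/def2-TZVP//B3LYP-D3(BJ)/def2-SVP in the gas phase. For the two ends of the step it gives a reaction energy of -4.3 kcal/mol in electronic energy between the separate, relaxed molecules of the two sides at ωB97X-D/def2-TZVP//B3LYP-D3(BJ)/def2-SVP in the gas phase. How does this barrier stand against the one at the geometry's own level? As the calculation has it, going from B3LYP-D3(BJ)/def2-SVP to ωB97X-D/def2-TZVP//B3LYP-D3(BJ)/def2-SVP, in electronic energy in the gas phase, moves the barrier, counted from the reactant at its lowest located minimum, by 0.5 kcal/mol, which counts as about the same.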